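Look at the two molecules as drawn before you think about any energy. In `O=[CH:2][CH2:9]O` the aldehyde carbon C2 is bonded to the methylene carbon C9, and C9 carries a hydroxyl group. In `CO[CH:1]=[CH2:5]` the carbon C1 bears a methoxy group and is doubly bonded to the terminal methylene carbon C5. Now compare with the product `CO[CH:1]([CH2:5][CH:2]=O)[CH2:9]O`. What has happened? The alkene carbons have been inserted between the aldehyde carbon and its hydroxymethyl neighbour. C9-C2 breaks. C9-C1 forms, which puts the hydroxymethyl group on the carbon that already holds the methoxy group. C2-C5 forms, which hangs the aldehyde group on the former methylene end. C1-C5 drops to a single bond.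

How many atoms take part? Four carbons: C1, C5, C2 and C9. At the saddle point these reacting atoms form a ring of four atoms. The saddle point and the minima on both sides of it were optimised at B3LYP-D3(BJ)/def2-SVP in the gas phase, and every other level you will meet below is a single point on those geometries.

That leaves you with two questions. What does the choice of level do to the barrier of this one step? And how high is the barrier at each level? To speak about energies you need a convention: energies are given in electronic energy at B3LYP-D3(BJ)/def2-SVP in the gas phase, unless something else is named, and a barrier is counted from the separated molecules.

Take the shifts before the barriers, starting with the level closest in name to the geometry's own. For this saddle point, going from B3LYP-D3(BJ)/def2-SVP to B3LYP/def2-SVP//B3LYP-D3(BJ)/def2-SVP, in electronic energy in the gas phase, raises the barrier, counted from the separated molecules, by 5.5 kcal/mol. Next comes a level with another name in both parts: going from B3LYP-D3(BJ)/def2-SVP to M06-2X/def2-TZVP//B3LYP-D3(BJ)/def2-SVP, in electronic energy in the gas phase, raises the barrier, counted from the separated molecules, by 5.7 kcal/mol. And the third one? Here going from B3LYP-D3(BJ)/def2-SVP to ωB97M-V/def2-TZVP//B3LYP-D3(BJ)/def2-SVP, in electronic energy in the gas phase, raises the barrier, counted from the separated molecules, by 5.8 kcal/mol.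

Now you can ask for the barriers themselves, in the same order of levels. For the insertion of the C1-C5 unit into C9-C2, the barrier in electronic energy above the separated molecules in the gas phase, always with the saddle point and the minima on both sides as optimised at B3LYP-D3(BJ)/def2-SVP, comes to 50.9 kcal/mol at B3LYP-D3(BJ)/def2-SVP, 56.4 kcal/mol at B3LYP/def2-SVP, 56.6 kcal/mol at M06-2X/def2-TZVP and 56.7 kcal/mol at ωB97M-V/def2-TZVP.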